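I start at the reactant end of the path, with two molecules and their bonds as drawn. I write the step out in full: `CC(=O)[C:1]#[N+:7][S-:3].FC(F)(F)[N:9]=[CH2:4]>>CC(=O)[C:1]1=[N:7][S:3][N:9](C(F)(F)F)[CH2:4]1`. As drawn, from left to right, this step is a 1,3-dipolar cycloaddition of a nitrile sulfide to an imine. This way round is one of two ways in which these two partners could add; calculation alone does not settle which way such partners take in an experiment.

I take the left molecule. C1 carries an acetyl group. C1 is triply bonded to N7, and N7 is joined to S3. N7 bears the formal plus charge. S3 bears the formal minus charge. So the reacting unit is a chain of three atoms: C1, N7, S3.

Now the right molecule. N9 carries the trifluoromethyl group. N9 is double bonded to C4, and C4 is a methylene end. The drawing pairs the atoms: C1 meets C4, and S3 meets N9. Two bonds must form. C1-C4 forms. S3-N9 forms. The drawn product has a five-membered ring. I walk round it: C1, N7, S3, N9, C4, and back to C1. C4-N9 drops to a single bond. C1-N7 is drawn double there, and triple in the left molecule. The acetyl group stays on C1, and the trifluoromethyl group stays on N9. I commit to that reading of the drawing.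

The drawing leaves the energies open, and the way the atoms stand along the path. For those I turn to the calculation. I fix my terms: energies are given in electronic energy at B3LYP-D3(BJ)/def2-SVP in the gas phase and a barrier is counted from the complex of the two partners, unless something else is named. Bond orders are Wiberg bond orders in the IAO basis.

Now the atoms C1, C4, S3 and N9: at 2% of the stretch of the path in which the bonds change, the electronic energy at B3LYP-D3(BJ)/def2-SVP in the gas phase is 5.6 kcal/mol above the complex of the two partners, with C1-C4 at 2.58 Å (bond order 0.06), S3-N9 at 3.07 Å (0.05).

Where does the transition state lie? The transition state is reached at 35% of the stretch of the path in which the bonds change.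

Early or late? Early or late is judged here by the bond orders: on average the two forming bonds have come 30% of their way at the transition state (early under 40%, late over 60%), which makes it early; the place on the way, in per cent of the stretch, is a second measure.

How high is that saddle point? The calculation gives a 10.7 kcal/mol barrier at B3LYP-D3(BJ)/def2-SVP in the gas phase, in electronic energy, above the complex of the two partners. Beside it stands a 12.9 kcal/mol barrier at ωB97M-V/def2-TZVP//B3LYP-D3(BJ)/def2-SVP in the gas phase, in electronic energy, above the complex of the two partners. Along the path the bonds change in one stage.

I go on beyond the saddle point and look at C1-C4 and S3-N9 again: at 77% of the stretch of the path in which the bonds change, the electronic energy at B3LYP-D3(BJ)/def2-SVP in the gas phase is 9.2 kcal/mol below the complex of the two partners, with C1-C4 at 1.55 Å (bond order 0.93), S3-N9 at 2.31 Å (0.65). The path goes on beyond the point at 77% of that stretch: the energy there is still 20.2 kcal/mol above the minimum at the product end of the path. For this step I find a -29.4 kcal/mol reaction energy at B3LYP-D3(BJ)/def2-SVP in the gas phase, in electronic energy, between the minima at the two ends of the path. This step's reaction energy is better taken from ωB97M-V/def2-TZVP, which on the same geometries gives -42.0 kcal/mol.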